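To make and break in `[CH3:6][OH:8].C[C:5](C)=[N:2]c1ccccc1Cl>>[CH2:6]=[O:8].C[CH:5](C)[NH:2]c1ccccc1Cl`: H6-C5 and H8-N2 form, H6-C6 and O8-H8 break. The step drawn here, read from left to right, is an uncatalysed transfer of two hydrogens from an alcohol to an imine. The alcohol is methanol: C6 is its carbon, bonded to O8 and to three hydrogens, H6 among them, and H8 is the hydrogen on O8. The imine has C5 double-bonded to N2. C5 carries two methyl groups. N2 carries a benzene ring of six carbons, with a chlorine on the ring carbon next to the one bonded to N2. The hydrogens start on two atoms bonded to each other, C6 and O8, and end on two atoms bonded to each other, C5 and N2. H6 passes from carbon to carbon, H8 from oxygen to nitrogen. C6-O8 rises to a double bond, giving formaldehyde, with two hydrogens on C6 and none on O8. C5-N2 drops to a single bond. In the amine, C5 bears the former H6 and the two methyl groups besides N2, and N2 bears the former H8 and the ring. A barrier is counted from the separated molecules; nothing was optimised in a solvent model: the gas-phase geometries are kept, and the energy in such a model is computed on them as they are; the barriers told here are electronic energies, all at B3LYP-D3(BJ)/def2-SVP. This step has a barrier of 19.2 kcal/mol in the gas phase and one of 20.5 kcal/mol in a conductor-like polarizable continuum model of toluene, and the shift is +1.3 kcal/mol. Looking at all 167 counted steps of this class, the median shift of the barrier is +0.8 kcal/mol; eight of ten lie between +0.4 kcal/mol and +1.1 kcal/mol; this step is one of the counted; it lies above that span. Turning to a further step of this class, the class's rule gives that step's barrier in the conductor-like model of toluene as the one in the gas phase plus 0.8 kcal/mol, plus or minus 0.4 kcal/mol, the span's greatest distance from the median; the margin takes up the spread of the shift: how near a continuum model comes to a real solvent is another matter. Worked through for this step, 19.2 kcal/mol plus 0.8 kcal/mol equals 20.0 kcal/mol; the calculation in the conductor-like model of toluene gives 20.5 kcal/mol; the gap, 0.5 kcal/mol, lies outside the margin; with nothing added the gap would be 1.3 kcal/mol. With the geometries unchanged, a better level, ωB97M-V/def2-TZVP, gives this step a gas-phase barrier of 31.1 kcal/mol.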